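The 1,3-dioxolan-2-yl member: `[CH:5]#[N+:3][CH2-:1].C1COC(C[C:7]#[CH:6])O1>>C1COC(C[C:7]2=[CH:6][CH2:1][N:3]=[CH:5]2)O1`

The (methoxycarbonyl)methyl member: `[CH:5]#[N+:3][CH2-:1].COC(=O)CC[C:7]#[CH:6]>>COC(=O)CC[C:7]1=[CH:6][CH2:1][N:3]=[CH:5]1`

As drawn, from left to right, either reaction is a 1,3-dipolar cycloaddition of a nitrile ylide to an alkyne.

The single change between the two structures lies in the alkyne: the 1,3-dioxolan-2-yl member carries a 1,3-dioxolan-2-yl group where the (methoxycarbonyl)methyl member carries a (methoxycarbonyl)methyl group. The nitrile ylide is the same molecule in both. Its chain runs from C5, a carbon with one hydrogen, through N3, with the formal positive charge, to C1, a methylene carbon with the formal negative charge. Each alkyne is terminal, with C6 as its carbon bearing one hydrogen and C7 as its inner carbon. In both reactions two bonds form, C5-C7 and C1-C6, and no bond breaks. C7-C6, a triple bond in the alkyne, is a double bond in the product, and so is C5-N3, a triple bond in the nitrile ylide. Each changed group stands on the methylene carbon attached to C7, which places its first atom two bonds from C7. In the 1,3-dioxolan-2-yl group that atom is the ring carbon between the two oxygens. In the (methoxycarbonyl)methyl group it is a second methylene, attached to the methyl ester. Each product is a five-membered ring with one nitrogen, one carbon-nitrogen double bond and one carbon-carbon double bond. The side chain stands on C7 of that ring.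

A gap is called only where it is larger than 1.0 kcal/mol; electronic energy and the gas phase apply to every barrier here; each structure is the one optimised at B3LYP-D3(BJ)/def2-SVP, whatever the level of its energy; for either member a barrier is the height above the separated molecules. The 1,3-dioxolan-2-yl member's barrier stands at 7.8 kcal/mol and the (methoxycarbonyl)methyl member's at 6.3 kcal/mol at B3LYP-D3(BJ)/def2-SVP; between the two lies a gap of 1.5 kcal/mol, the (methoxycarbonyl)methyl member being the lower. For the 1,3-dioxolan-2-yl member the barrier at ωB97M-V/def2-TZVP is 9.6 kcal/mol, for the (methoxycarbonyl)methyl member it is 9.2 kcal/mol; with 0.4 kcal/mol between the two, the barriers are too close to call. The change from B3LYP-D3(BJ)/def2-SVP to ωB97M-V/def2-TZVP moves the 1,3-dioxolan-2-yl member's barrier by +1.8 kcal/mol and the (methoxycarbonyl)methyl member's by +2.9 kcal/mol; the gap, the (methoxycarbonyl)methyl member's barrier less the 1,3-dioxolan-2-yl member's, goes from -1.5 kcal/mol to -0.4 kcal/mol: a move of 1.1 kcal/mol. Taking the counted pairs of the class together, 136 pairs of 153 reactions, by size, the median move is 2.8 kcal/mol for a barrier and 0.5 kcal/mol for a gap, and eight gaps of ten move by 0.7 kcal/mol or less; the order that is called at B3LYP-D3(BJ)/def2-SVP, in 99 pairs, stands at ωB97M-V/def2-TZVP in 71, is turned round in none and is too close to call in 28; the count takes in this pair too. Where a further pair of the class comes in, the gap at B3LYP-D3(BJ)/def2-SVP stands for the gap at ωB97M-V/def2-TZVP, give or take 0.7 kcal/mol in eight cases of ten; the barriers themselves move at least twice as far: 2.8 kcal/mol in the median against 0.5 kcal/mol; none of these numbers says how accurate either level is. For this pair the gap's move is 1.1 kcal/mol: beyond the 0.7 kcal/mol that covers eight cases of ten; the (methoxycarbonyl)methyl member has the lower barrier at B3LYP-D3(BJ)/def2-SVP; at ωB97M-V/def2-TZVP the two are too close to call.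

How often such an estimate holds was counted on some computed cases of the class; for further cases it may hold less often.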